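Begin with the drawing: `Cl[C:4]#[N+:8][N-:6]c1ccccc1.C[C:2]#[C:1]c1ccoc1>>C[c:2]1[c:4](Cl)[n:8][n:6](-c2ccccc2)[c:1]1-c1ccoc1`. C4 carries a chlorine atom, N6 carries a phenyl ring, and N8 stands between them with no group of its own. On the other partner, C2 carries a methyl group and C1 carries a furan ring. What has to happen? C4-C2 forms, N6-C1 forms, and the product holds a new five-membered ring with all four groups still in place. As drawn, from left to right, this step is a 1,3-dipolar cycloaddition of a nitrile imine to an alkyne.

What would you expect from these structures alone? The forecaster reasoned that the furan ring would conjugate with the triple bond and make the alkyne the electron-rich partner. It expected this internal alkyne to be somewhat less reactive than a terminal one. The forecaster pictured an early and asynchronous transition state. For the whole step, the forecaster reasoned that two pi bonds would give way to two sigma bonds and that the new pyrazole ring would add stabilization.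

So how high is the barrier? Before you read any number, fix the convention: unless the sentence names something else, read every energy as electronic energy at ωB97M-V/def2-TZVP on geometries from B3LYP-D3(BJ)/def2-SVP in the gas phase and every barrier as measured from the separated molecules. On that footing, the climb comes out as a 4.6 kcal/mol barrier at ωB97M-V/def2-TZVP//B3LYP-D3(BJ)/def2-SVP in the gas phase, in electronic energy, above the separated molecules. The blind forecast of 13.0 kcal/mol for the barrier in electronic energy above the separated molecules at ωB97M-V/def2-TZVP//B3LYP-D3(BJ)/def2-SVP in the gas phase lies 8.4 kcal/mol over the calculated value.

Now walk through the kinds of energy, one rung at a time. The next rung holds a 5.2 kcal/mol barrier at ωB97M-V/def2-TZVP//B3LYP-D3(BJ)/def2-SVP in the gas phase, in electronic energy with zero-point energy, above the separated molecules. Above it stands a 4.9 kcal/mol barrier at ωB97M-V/def2-TZVP//B3LYP-D3(BJ)/def2-SVP in the gas phase, in enthalpy, above the separated molecules. And free energy? Here you meet a 19.2 kcal/mol barrier at ωB97M-V/def2-TZVP//B3LYP-D3(BJ)/def2-SVP in the gas phase, in free energy (harmonic, 1 atm), above the separated molecules. Switch the standard state and the calculation yields a 17.3 kcal/mol barrier at ωB97M-V/def2-TZVP//B3LYP-D3(BJ)/def2-SVP in the gas phase, in free energy (harmonic, 1 M), above the separated molecules.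

What about the soft vibrations? The treatment of low modes after Grimme gives each vibration an entropy between that of a harmonic oscillator and that of a free rotor, the softer the vibration the closer to the rotor, while zero-point energy and enthalpy stay harmonic. That treatment brings a 19.7 kcal/mol barrier at ωB97M-V/def2-TZVP//B3LYP-D3(BJ)/def2-SVP in the gas phase, in free energy (low modes after Grimme, 1 atm), above the separated molecules. Its counterpart at the other standard state is a 17.8 kcal/mol barrier at ωB97M-V/def2-TZVP//B3LYP-D3(BJ)/def2-SVP in the gas phase, in free energy (low modes after Grimme, 1 M), above the separated molecules.

From where do you count? The same saddle point also stands at an 11.4 kcal/mol barrier at ωB97M-V/def2-TZVP//B3LYP-D3(BJ)/def2-SVP in the gas phase, in electronic energy, above the complex of the two partners. How far apart do the two zeros lie? Counted from the complex of the two partners the barrier in electronic energy at B3LYP-D3(BJ)/def2-SVP in the gas phase is 8.4 kcal/mol higher than counted from the separated molecules. One caution: in a basis of this size each partner borrows the other's basis functions once the two are close, which lowers the complex and the transition state by a few kcal/mol against the separated molecules (basis-set superposition).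

Where does the step lead? The path shows a -100.5 kcal/mol reaction energy at B3LYP-D3(BJ)/def2-SVP in the gas phase, in electronic energy, between the minima at the two ends of the path. The path also shows a -106.8 kcal/mol reaction energy at ωB97M-V/def2-TZVP//B3LYP-D3(BJ)/def2-SVP in the gas phase, in electronic energy, between the minima at the two ends of the path. The molecules show a -114.3 kcal/mol reaction energy at ωB97M-V/def2-TZVP//B3LYP-D3(BJ)/def2-SVP in the gas phase, in electronic energy, between the separate, relaxed molecules of the two sides. The blind forecast of -76.0 kcal/mol for the reaction energy in electronic energy between the separate, relaxed molecules of the two sides at ωB97M-V/def2-TZVP//B3LYP-D3(BJ)/def2-SVP in the gas phase lies 38.3 kcal/mol over the calculated value.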